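`[CH2:4]=[N+:8]=[N-:7].N#CC[C:9]#[CH:2]>>N#CC[C:9]1=[CH:2][N:7]=[N:8][CH2:4]1`

`[CH2:4]=[N+:8]=[N-:7].c1coc([C:9]#[CH:2])n1>>c1coc([C:9]2=[CH:2][N:7]=[N:8][CH2:4]2)n1`

One class holds both reactions shown: taken from left to right as drawn, either one is a 1,3-dipolar cycloaddition of a diazo compound to an alkyne.

The single change between the two structures is the group on C9: a cyanomethyl group in the cyanomethyl member, an oxazol-2-yl ring in the oxazol-2-yl member. On the left-hand side of each reaction stand diazomethane, a chain of C4, N8 and N7 with a positive formal charge on N8 and a negative one on N7, and a terminal alkyne whose triple bond joins C9 to C2. The right-hand side of each is one molecule, with a five-membered ring of C4, C9, C2, N7 and N8. Two bonds form, C4-C9 and N7-C2, and these close the ring. C4-N8 drops to a single bond, and C9-C2, triple on the left-hand side, is a double bond on the right-hand side. The formal charges on N8 and N7 are gone. The varied group sits on C9 on both sides, on an atom whose bonds change. On the right-hand side C9 is a ring atom, and the group is a substituent next to C4 and C2. In the cyanomethyl member a methylene carbon stands between C9 and the cyano group; in the oxazol-2-yl member the ring carbon between the oxygen and the nitrogen of the oxazole is bonded to C9.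

Structures are not part of the comparison: reactants and products are the gas-phase ones in both media; a difference of 1.0 kcal/mol or less is too close to call; above that, the lower reaction energy is the more negative or less positive one; right-hand side less left-hand side, taken between the separate, relaxed molecules of the two sides: that is either member's reaction energy; what is compared throughout is the electronic reaction energy at B3LYP-D3(BJ)/def2-SVP. In the gas phase the reaction energy of the cyanomethyl member is -55.9 kcal/mol and that of the oxazol-2-yl member -60.2 kcal/mol: the oxazol-2-yl member is lower in reaction energy by 4.3 kcal/mol. Taken in a conductor-like polarizable continuum model of acetonitrile, the reaction energy is -58.5 kcal/mol in the cyanomethyl member's case and -60.9 kcal/mol in the oxazol-2-yl member's: the oxazol-2-yl member is lower in reaction energy by 2.4 kcal/mol. The difference, the oxazol-2-yl member's reaction energy less the cyanomethyl member's, is itself a reaction energy: that of a formal exchange, the oxazol-2-yl member's reaction run forwards and the cyanomethyl member's run backwards. As the medium changes, the cyanomethyl member's reaction energy shifts by -2.6 kcal/mol, the oxazol-2-yl member's by -0.7 kcal/mol; the difference was -4.3 kcal/mol and becomes -2.4 kcal/mol: a change of 1.9 kcal/mol. For this class the count runs over 329 pairs, which draw on 315 reactions: a reaction energy shifts by 1.0 kcal/mol in the median, a difference by 0.6 kcal/mol (sizes only); eight in ten differences change by 1.6 kcal/mol at most; 261 pairs can be ranked in the gas phase, and in the conductor-like model of acetonitrile the ranking is unchanged in 227, reversed in none and lost, as too close, in 34; this pair is part of that count. If the pair is a new one of this class, carry the difference in the gas phase over unchanged; eight times out of ten the difference in the conductor-like model of acetonitrile lies within 1.6 kcal/mol of that; in 227 of the 261 ranked pairs the lower member stays the same; one reaction energy alone shifts by 1.0 kcal/mol in the median, more than the 0.6 kcal/mol of a difference but short of double; agreement between the two settings is counted; the accuracy of the continuum model is a separate matter. This pair: a change of 1.9 kcal/mol in the difference, outside the 1.6 kcal/mol that covers eight pairs in ten; the ranking is the same both times: the oxazol-2-yl member lies lower in the gas phase and in the conductor-like model of acetonitrile.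

How often such an estimate holds was counted on some computed cases of the class; for further cases it may hold less often.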